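`C[C@@H]1[C@@H](S(C)(=O)=O)[C@H:4]2[N:9]=[N:5][C@:2]1(C)[N:1]=[N:8]2`

Start with the bonds at stake, C2-N1 and N8-C4, in this reaction: `C[C@@H]1[C@@H](S(C)(=O)=O)[C@H:4]2[N:9]=[N:5][C@:2]1(C)[N:1]=[N:8]2>>C[C@@H]1[C@@H](S(C)(=O)=O)[CH:4]=[N:9][N:5]=[C:2]1C.[N:8]#[N:1]`. As drawn, from left to right, this step is a retro-Diels-Alder loss of dinitrogen from the bicyclic adduct of an azine and an alkene. The reactant, `C[C@@H]1[C@@H](S(C)(=O)=O)[C@H:4]2[N:9]=[N:5][C@:2]1(C)[N:1]=[N:8]2`, is a cage with two bridgehead carbons, C2 and C4, joined by three bridges of two atoms each. One bridge is N1 and N8, linked by a double bond; the second is N9 and N5, also linked by a double bond; the third is a pair of saturated ring carbons. C2 carries a methyl group and C4 a hydrogen. The ring carbon next to C4 carries a methylsulfonyl group and a hydrogen, and the ring carbon next to C2 carries a methyl group and a hydrogen. C2-N1 and N8-C4 break, and N1 and N8 leave as dinitrogen, `N#N`, now linked by a triple bond. The six-membered ring of `C[C:2]1=[N:5][N:9]=[CH:4][C@H](S(C)(=O)=O)[C@H]1C` stays behind: C4-N9 and C2-N5 each rise to a double bond, and N9-N5 drops to a single bond. Barriers from the reactant at its lowest located minimum, in electronic energy, in the gas phase, on geometries optimised at B3LYP-D3(BJ)/def2-SVP. 8.6 kcal/mol at B3LYP-D3(BJ)/def2-SVP, 7.3 kcal/mol at B3LYP-D3(BJ)/def2-TZVP: this step's barrier moves by -1.3 kcal/mol between the two. The 376 steps of its class computed alike show -1.3 kcal/mol in the median for that change, eight of ten between -1.5 kcal/mol and -1.1 kcal/mol: this step lies inside that span. For a next step of this class computed alike, add the class's median to its barrier at B3LYP-D3(BJ)/def2-SVP and allow 0.2 kcal/mol either way for the barrier at B3LYP-D3(BJ)/def2-TZVP: it held in eight of ten or more of these steps. For this step the sum of 8.6 kcal/mol and the median is 7.3 kcal/mol; the barrier at B3LYP-D3(BJ)/def2-TZVP is 7.3 kcal/mol, 0.0 kcal/mol away, within the allowance; without the median the distance is 1.3 kcal/mol. This step is itself among the 376 steps counted.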